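`O=c1o[cH:8][cH:7][cH:2][c:3]1C(F)(F)F.FC(F)(F)[C:6]#[CH:4]>>O=C1O[C@H:8]2[CH:7]=[CH:2][C@:3]1(C(F)(F)F)[CH:4]=[C:6]2C(F)(F)F`

`O=c1o[cH:8][cH:7][cH:2][c:3]1C(F)(F)F.[CH:4]#[CH:6]>>O=C1O[C@H:8]2[CH:7]=[CH:2][C@:3]1(C(F)(F)F)[CH:4]=[CH:6]2`

The pair shown is made of two reactions of a single class: from left to right as drawn, a Diels-Alder reaction of a 2-pyrone with an alkyne each time.

The single change between the two structures stands on C6 of the alkyne: the trifluoromethyl member carries a trifluoromethyl group on that carbon, the hydrogen member a hydrogen atom. On the left-hand side of each reaction stand two separate molecules: the same pyrone, whose ring runs through C3, C2, C7 and C8 and whose C3 bears a trifluoromethyl group of its own, and the alkyne, with C4 and C6 joined by a triple bond and a hydrogen atom on C4. On the right-hand side of each stands one bicyclic molecule. It has two bonds that the left-hand side lacks: C3-C4 forms and C8-C6 forms. No bond between two atoms is gone. C3-C2 drops to a single bond, C7-C8 drops to a single bond, C2-C7 rises to a double bond, and C4-C6, triple on the left-hand side, is double on the right-hand side. C3 and C8 are the bridgeheads, linked by three bridges: C2 and C7, C4 and C6, and the carbonyl carbon with the ring oxygen. The varied group stands directly on an atom whose bonds change, on each side: on the left-hand side on C6 as an alkyne carbon, on the right-hand side on C6 as a carbon of the double bond, where C6 is bonded to C8 through the new bond.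

The four numbers rest on the structures optimised in the gas phase; right-hand side less left-hand side, taken between the separate, relaxed molecules of the two sides: that is either member's reaction energy; only the medium changes; the reaction energies stay electronic and at B3LYP-D3(BJ)/def2-SVP; which member has the lower, that is the more negative, reaction energy is said only for differences above 1.0 kcal/mol.

In the gas phase, -43.9 kcal/mol is computed as the reaction energy of the trifluoromethyl member, -38.8 kcal/mol as that of the hydrogen member; the two differ by 5.1 kcal/mol, with the trifluoromethyl member the lower.

In a conductor-like polarizable continuum model of acetonitrile the reaction energy of the trifluoromethyl member is -41.4 kcal/mol and that of the hydrogen member -35.8 kcal/mol; the trifluoromethyl member's reaction energy is the lower of the two, by 5.6 kcal/mol.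

Subtracting the trifluoromethyl member's reaction energy from the hydrogen member's gives the energy of a formal exchange: the hydrogen member's reaction forwards, the trifluoromethyl member's backwards.

Between the gas phase and the conductor-like model of acetonitrile the shifts in reaction energy are +2.5 kcal/mol for the trifluoromethyl member, +3.0 kcal/mol for the hydrogen member; that takes the difference from +5.1 kcal/mol to +5.6 kcal/mol: a change of 0.5 kcal/mol.

For this class the count runs over 533 pairs, which draw on 315 reactions: signs aside, the median is 2.0 kcal/mol for a reaction energy's shift and 0.5 kcal/mol for a difference's change, and 0.9 kcal/mol bounds the change in eight pairs out of ten; a lower member can be named in the gas phase in 414 pairs: in the conductor-like model of acetonitrile the same member is lower in 383, the other in none, and the call is too close in 31; this pair was itself counted.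

Looking ahead to the next pair of this class, the difference in the conductor-like model of acetonitrile can be put equal to the one in the gas phase, a rule that is off by 0.9 kcal/mol or less eight times out of ten; the lower member stays the lower in 383 of 414 pairs that can be ranked; single reaction energies are shifted at least twice as much, 2.0 kcal/mol against 0.5 kcal/mol in the median; what is measured is the change of medium, not the error of the continuum model.

Held against that rule, this pair's difference changes by 0.5 kcal/mol, within the rule's 0.9 kcal/mol; in the gas phase as in the conductor-like model of acetonitrile, the lower reaction energy belongs to the trifluoromethyl member.

How often such an estimate holds was counted on some computed cases of the class; for further cases it may hold less often.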